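Look at what sits on the four reacting carbons of `C=[C:2]([CH2:7]C)[C@H:3](O)[CH:6]=O`. C2 is an alkene carbon that carries a terminal methylene group, the ethyl group through C7, and C3. C3 bears a hydroxyl group and a hydrogen, and it is bonded to the aldehyde carbon C6. C7 is the methylene carbon of the ethyl group. The products are `C=[C:2]=[CH:3]O` and `C[CH2:7][CH:6]=O`. To get from one drawing to the other, two carbon-carbon bonds are given up and one is made: C3-C6 breaks, C7-C2 breaks, and C7-C6 forms. C2-C3 rises to a double bond, so that C2 becomes the middle carbon of an allene. The four atoms C7, C2, C3 and C6 make up a ring of four at the saddle point, and the ethyl group is handed from C2 to C6 across it.

What would one guess from the drawings alone? The forecaster reasoned that a carbon group should bridge two centres poorly, since its bonding is directional and it carries its own substituents. It therefore expected a costly four-centre transfer. The forecaster thought that C3-C6 was weakened by the hydroxyl group on one side and the carbonyl group on the other, and that the growing allene should ease its cleavage. The forecaster judged C7-C2 to be an ordinary bond from an alkyl carbon to an alkene carbon, with nothing expected to pull it apart. C3-C6 should then be the more stretched and the more broken of the two at the saddle point, and C7-C2 was expected to remain the tighter one.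

Now the geometry. The saddle point shows 1.94 Å for C7-C6 and 1.71 Å for C3-C6 and 2.36 Å for C7-C2 at the transition state. On the bond next to the carbonyl group: the forecast of 2.20 Å for C3-C6 came out 0.49 Å too long. On the bond to the ethyl group: the forecast of 2.10 Å for C7-C2 came out 0.26 Å too short.

Lengths of different bonds are awkward to weigh against each other, and bond orders help here; the bond orders are of Wiberg's kind, in the IAO basis and the charges are IAO charges, at B3LYP-D3(BJ)/def2-SVP on the data set's geometries. On the two breaking bonds: C3-C6 stands at 35% of its change in bond order at the transition state, and C7-C2 stands at 76% of its change in bond order. The new bond comes between them: C7-C6 stands at 52% of its change in bond order. On which break has gone further: the blind forecast that C3-C6 would be further along than C7-C2 at the transition state does not hold: at the transition state, C3-C6 is less advanced than C7-C2. How is the departing ethyl carbon charged in this picture? The calculation gives a charge of -0.31 e on C7 at the transition state and a charge of 0.21 e on C6. For the step as a whole, the three forming and breaking bonds have made 54% of their change in bond order on average, and the transition state is central.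

That leaves the cost. A word on conventions: energies are given in electronic energy at B3LYP-D3/TZVP in the gas phase, unless something else is named, and a barrier is counted from the reactant as the data set optimised it on its own. The RGD1 data set gives the energies, at B3LYP-D3/TZVP; ours, on the set's geometries, are the bond orders and charges, at B3LYP-D3(BJ)/def2-SVP; the set assigned the saddle point to this reaction with a trained classifier, and it reports no path followed from it at a DFT level. The calculation gives a 103.6 kcal/mol barrier in electronic energy at B3LYP-D3/TZVP in the gas phase (above the reactant as the data set optimised it on its own). On this number: the blind forecast of 67.0 kcal/mol for the barrier in electronic energy at B3LYP-D3/TZVP in the gas phase (above the reactant as the data set optimised it on its own) came out 36.6 kcal/mol too low. How do the two sides compare? The calculation gives a 32.8 kcal/mol reaction energy in electronic energy at B3LYP-D3/TZVP in the gas phase (between the molecules of the two sides, each as the data set optimised it on its own). For the way back, from the hydroxyallene and propanal, it gives a 70.8 kcal/mol reverse barrier in electronic energy at B3LYP-D3/TZVP in the gas phase (above the separate products, each as the data set optimised it on its own).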